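`[H]/[N:3]=[CH:4]/C.C[C:6](C)=[CH:8]N`

The bonds at stake are C6-C4, C8-N3, C6-C8 and C4-N3, in the step `[H]/[N:3]=[CH:4]/C.C[C:6](C)=[CH:8]N>>C[C:6]1(C)[C@@H:8](N)[NH:3][C@@H:4]1C`. In this step, as in every member of its class, a carbon-carbon bond forms, a carbon-nitrogen bond forms, a carbon-carbon double bond becomes a single bond and a carbon-nitrogen double bond becomes a single bond; the members are steps that start from two molecules, all from a public data set and recomputed here. The sorting looks at the changing bonds and at which of them share an atom, at nothing beyond in the molecules; the members hold up to 10 non-hydrogen atoms. One partner, `[H]/[N:3]=[CH:4]/C`, is the imine of acetaldehyde: N3 carries a single hydrogen, and C4 carries a methyl group and a hydrogen. The other partner, `C[C:6](C)=[CH:8]N`, is an enamine: C6 carries two methyl groups, and C8 carries the amino group and a hydrogen. The two molecules are joined at both ends of their double bonds. C6-C4 forms between the dimethyl-bearing carbon of the enamine and the imine carbon. C8-N3 forms between the amino-bearing carbon of the enamine and the imine nitrogen. C6-C8 drops to a single bond, and C4-N3 drops to a single bond. The product, `C[C:6]1(C)[C@@H:8](N)[NH:3][C@@H:4]1C`, is an azetidine, a saturated four-membered ring containing one nitrogen. In it C6 is a quaternary carbon bearing its two methyl groups, C8 holds the amino group and the ring nitrogen on one carbon, and N3 is a ring amine that keeps its hydrogen. C4 and C8 are both stereocentres as drawn. Geometries from B3LYP-D3(BJ)/def2-SVP; on them electronic energies in the gas phase, barriers from the separated molecules. This step's barrier reads 50.2 kcal/mol at B3LYP-D3(BJ)/def2-SVP and 52.4 kcal/mol at ωB97M-V/def2-TZVP, a move by +2.2 kcal/mol. Of its class 85 steps are computed alike: for them that move has a median of +2.7 kcal/mol, and eight of ten lie between +1.2 kcal/mol and +4.6 kcal/mol: this step lies inside that span. For a next step of this class computed alike, add the class's median to its barrier at B3LYP-D3(BJ)/def2-SVP and allow 1.9 kcal/mol either way for the barrier at ωB97M-V/def2-TZVP: of the steps counted, eight of ten or more bear that out. With nothing added this step's barriers at B3LYP-D3(BJ)/def2-SVP and at ωB97M-V/def2-TZVP lie 2.2 kcal/mol apart; with the median added the sum reads 52.9 kcal/mol and misses by 0.5 kcal/mol: within the allowance. This step is one of the 85 steps counted.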